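The bonds to make in `O=[C:5]=[C:6](Cl)Cl.C1[CH:9]=[CH:7]1>>O=[C:5]1[C:6](Cl)(Cl)[C@@H:7]2C[C@H:9]12` are C6-C7, a new bond, and C5-C9, a new bond, while C6-C5 drops to a single bond and C9-C7 drops to a single bond. The step drawn here, read from left to right, is a [2+2] cycloaddition of a ketene with an alkene to a cyclobutanone. The ketene is `O=[C:5]=[C:6](Cl)Cl`, dichloroketene: an oxygen, C5 and C6 stand in a row, joined by two double bonds. C5 carries the oxygen and has C6 as its one other neighbour. C6 carries two chlorines and has C5 as its one other neighbour. The alkene is `[CH:7]1=[CH:9]C1`, cyclopropene, a three-membered ring made of C7, C9 and one unlabelled methylene carbon. The ring's double bond lies between C7 and C9, and each of these two carbons bears one hydrogen. As drawn, the ends of the ketene differ and the ends of the alkene do not: nothing but the labels tells C7 from C9. The pairing drawn joins C5 to C9 and C6 to C7, and the opposite pairing gives the same skeleton. No atom leaves, and every atom of both molecules stands in the product, `O=[C:5]1[C@H:9]2C[C@H:7]2[C:6]1(Cl)Cl`. What is new there is a four-membered ring of C5, C6, C7 and C9, which shares the edge between C7 and C9 with the three-membered ring. C5 is now a ketone carbon with C6 and C9 as neighbours, C6 is a saturated carbon bearing both chlorines, and C7 and C9 each bear their hydrogen, the methylene carbon and one new ring partner. B3LYP-D3(BJ)/def2-SVP, gas phase, for energies, geometries and harmonic frequencies alike; in this class two molecules meet at the saddle point, and both barriers count from the separated molecules. Vibrations keep half a quantum each even at absolute zero: the zero-point energy; its change on the way to the saddle point goes into the barrier. A correction of +0.6 kcal/mol leads from 13.5 kcal/mol in electronic energy to 14.1 kcal/mol with zero-point energy. Over 86 counted reactions of the class: a median of +1.4 kcal/mol, +0.9 kcal/mol to +1.9 kcal/mol for four in five. Adding 1.4 kcal/mol to the electronic barrier of each of these reactions gave the one with zero-point energy to within 0.5 kcal/mol in at least four cases in five: the margin to keep. 13.5 kcal/mol plus 1.4 kcal/mol makes 14.9 kcal/mol; computed: 14.1 kcal/mol; the gap, 0.8 kcal/mol, lies outside the margin.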